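In `C[C:7](O)([C-:8]=[NH2+:2])[OH:6]>>C/[C:7](O)=[C:8](/[OH:6])[NH2:2]` two bonds decide the step: C8-O6 has to be made and C7-O6 has to be broken. O6 starts on C7 and ends on C8, the neighbouring carbon. The drawn structures demand two further changes in the same step: C8-N2 drops to a single bond and C8-C7 rises to a double bond. As drawn, the reactant carries formal charges of opposite sign on C8 and N2, and the product carries none. At the saddle point O6, C7 and C8 form a ring of three atoms, and C8-N2 lies outside it.

What has to be known before any barrier for this step can be quoted? To begin with, where the structures come from: the saddle point and the minima on both sides were optimised at B3LYP-D3(BJ)/def2-SVP. The other two levels, M06-2X/def2-TZVP and ωB97M-V/def2-TZVP, are single points on those geometries. What does each of them do to the barrier, in which direction and by how much? How high is the barrier at each level? And what separates the two ends of the path?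

Any answer needs a stated convention: unless something else is named, an energy here is an electronic energy at B3LYP-D3(BJ)/def2-SVP in the gas phase, and a barrier is counted from the minimum at the reactant end of the path.

The shifts come before the heights. Take the first of the two single-point levels. Going from B3LYP-D3(BJ)/def2-SVP to M06-2X/def2-TZVP//B3LYP-D3(BJ)/def2-SVP, in electronic energy in the gas phase, raises the barrier, counted from the minimum at the reactant end of the path, by 3.3 kcal/mol. Now the second. Going from B3LYP-D3(BJ)/def2-SVP to ωB97M-V/def2-TZVP//B3LYP-D3(BJ)/def2-SVP, in electronic energy in the gas phase, raises the barrier, counted from the minimum at the reactant end of the path, by 1.4 kcal/mol.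

A shift is a difference, and the heights themselves are still open. Where does the barrier stand before any single point is taken? The optimised saddle point comes with a 45.7 kcal/mol barrier in electronic energy above the minimum at the reactant end of the path at B3LYP-D3(BJ)/def2-SVP in the gas phase. The first single point yields a 49.0 kcal/mol barrier in electronic energy above the minimum at the reactant end of the path at M06-2X/def2-TZVP//B3LYP-D3(BJ)/def2-SVP in the gas phase. The second single point yields a 47.1 kcal/mol barrier in electronic energy above the minimum at the reactant end of the path at ωB97M-V/def2-TZVP//B3LYP-D3(BJ)/def2-SVP in the gas phase.

One question is left, the one about the two ends of the path. How does `C/C(O)=C(\N)O` stand against `CC(O)(O)[C-]=[NH2+]`? The optimised minima come with a reaction energy in electronic energy between the minima at the two ends of the path at B3LYP-D3(BJ)/def2-SVP in the gas phase that comes to -21.9 kcal/mol. The first single point yields a reaction energy in electronic energy between the minima at the two ends of the path at M06-2X/def2-TZVP//B3LYP-D3(BJ)/def2-SVP in the gas phase that comes to -21.3 kcal/mol. The second single point yields a reaction energy in electronic energy between the minima at the two ends of the path at ωB97M-V/def2-TZVP//B3LYP-D3(BJ)/def2-SVP in the gas phase that comes to -19.1 kcal/mol.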